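`NC(=O)/[C:7](=[CH:8]/[CH:6]=[CH2:9])[CH:4]=[CH2:2]>>NC(=O)[C:7]1=[CH:4][CH2:2][CH2:9][CH:6]=[CH:8]1`

`N#Cc1cccc(/[C:7](=[CH:8]/[CH:6]=[CH2:9])[CH:4]=[CH2:2])c1>>N#Cc1cccc([C:7]2=[CH:4][CH2:2][CH2:9][CH:6]=[CH:8]2)c1`

Read from left to right, both reactions drawn here are of one class: each is a 6 pi electrocyclic ring closure.

The carbamoyl member and the 3-cyanophenyl member share an open chain of six carbons, running C2, C4, C7, C8, C6, C9, with three double bonds in a row: C4-C2, C8-C7 and C9-C6. Both ends of the chain, C2 and C9, are methylene carbons. The reaction joins these two ends: C9-C2 forms, and no bond breaks. The double bonds then shift along the chain. C4-C2 drops to a single bond, as do C8-C7 and C9-C6. C7-C4 rises to a double bond, and so does C6-C8.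

The one group that changes sits on C7, an inner carbon of the chain. In the carbamoyl member it is a primary amide group, bonded to C7 through its carbonyl carbon. In the 3-cyanophenyl member it is a benzene ring bonded to C7, with a cyano group in the meta position. C7 stands two bonds from C2 and three from C9, and it keeps the same three neighbours throughout.

Each product is a cyclohexadiene, a six-membered carbon ring with two neighbouring methylene groups, and it still carries its group from the open chain.

Two barriers that lie 1.0 kcal/mol or less apart count as too close to call; one set of geometries, from the gas phase, serves both media; the two barriers have one kind of zero: the reactant at its lowest located minimum; every barrier below is an electronic energy at B3LYP-D3(BJ)/def2-SVP.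

For the carbamoyl member the barrier in the gas phase is 25.8 kcal/mol, for the 3-cyanophenyl member it is 26.6 kcal/mol; with 0.8 kcal/mol between the two, the barriers are too close to call.

The barriers in a conductor-like polarizable continuum model of acetonitrile are 25.4 kcal/mol for the carbamoyl member and 26.6 kcal/mol for the 3-cyanophenyl member; between the two lies a gap of 1.2 kcal/mol, the carbamoyl member being the lower.

Set against the gas phase, the conductor-like model of acetonitrile moves the carbamoyl member's barrier by -0.4 kcal/mol and the 3-cyanophenyl member's by 0.0 kcal/mol; the gap, the 3-cyanophenyl member's barrier less the carbamoyl member's, goes from +0.8 kcal/mol to +1.2 kcal/mol: a move of 0.4 kcal/mol.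

Across 108 counted pairs of 88 reactions in this class, 0.2 kcal/mol is the median size of a barrier's move and 0.2 kcal/mol that of a gap's; eight of ten gaps move by 0.5 kcal/mol or less; 74 of the pairs have a gap that is called in the gas phase: in the conductor-like model of acetonitrile the order is kept in 67 of these, turned round in none and too close to call in 7; this pair is one of those counted.

For a further pair of this class, the gap in the gas phase stands for the gap in the conductor-like model of acetonitrile, give or take 0.5 kcal/mol in eight cases of ten; a barrier by itself moves by 0.2 kcal/mol in the median, no further than a gap (0.2 kcal/mol); these numbers are on the change of medium alone, not on how true the continuum model is.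

Here the gap moves by 0.4 kcal/mol and so lies within the 0.5 kcal/mol that eight of ten keep; and an order that cannot be called in the gas phase is called in the conductor-like model of acetonitrile: the lower barrier is the carbamoyl member's.

How often such an estimate holds was counted on some computed cases of the class; for further cases it may hold less often.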